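Step for my notes, as drawn: `c1(c(ccc(NC(=O)N[c:8]2ncc([cH:2][cH:1]2)Cc2c(c3cc(C(C)(C)C)c(O)cc3oc2=O)C)c1)F)F.[CH3:4]>>c1(F)cc(NC(N[C:8]2N=CC(=[CH:2][C@H:1]2[CH3:4])Cc2c(=O)oc3c(c2C)cc(C(C)(C)C)c(O)c3)=O)ccc1F`.

The forecaster thought of methyl addition to benzene as the closest comparison. It reasoned that the barrier there would mostly be the cost of beginning to disturb the ring.

The step is an addition of a small carbon radical to a ring carbon of a six-membered aromatic ring.

Reading the drawings: the ring has six atoms, and C8 bears the urea nitrogen and sits between C1 and the ring nitrogen. One bond forms, C1-C4, and none breaks. In the product C1 carries the methyl carbon and its hydrogen, C1-C8 and C2-C1 are drawn as single bonds, and C8 carries the unpaired electron.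

The forecaster reasoned that the ring nitrogen would make the ring slightly electron poor, which should suit the weakly nucleophilic methyl radical. That gain should be smaller at C1 than at positions ortho or para to the ring nitrogen. The urea nitrogen was thought to donate into C1 and slightly disfavour attack there, but it should also stabilise spin on C8. The forecaster judged that these effects would largely cancel. The distant fused ring unit should have almost no influence. The forecaster expected the electronic barrier to stay close to that of the benzene case. It reasoned that joining two species into one would add a further cost in lost translation and rotation. The forecaster expected a clearly exothermic addition, with an early transition state and a long forming bond.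

Now the energies. Counting starts at the isolated molecules, with gas-phase free energy (low modes treated after Grimme, 1 atm and 298 K). The origin of the energies and coordinates is a neural network potential named OrbMol v2.

For the height of the step, the calculation arrives at a barrier of 18.1 kcal/mol. The blind guess of 18.5 kcal/mol for the barrier lies 0.4 kcal/mol over the calculated value. The step as a whole comes with a -5.1 kcal/mol reaction energy, between the isolated, relaxed molecules of the two sides. A single initial conformer stands behind the barrier.

On to geometry, beginning with the ring. The two ring bonds at C1 appear as C1-C8 at 1.39 Å at the reactant end and C2-C1 at 1.38 Å at the path's start. The pair then stands as C1-C8 at 1.42 Å in the transition structure and C2-C1 at 1.41 Å at the saddle. The third picture has C1-C8 of length 1.50 Å in the path's last minimum and C2-C1 at 1.50 Å at the product end.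

For the new bond, the computed structures give C1-C4 at 1.55 Å at the path's product end. The optimised saddle point shows C1-C4 of length 2.20 Å at the saddle. The forecast of 2.30 Å for C1-C4 is 0.10 Å longer than the calculated value. The potential mimics ωB97M-V/def2-TZVPD. One shift fitted to DFT on steps of this kind raised the energy of the separated reactants by four tenths of a kcal/mol.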